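One reactant, `C[C:10](=[O:2])[C:1](C1CCCC1)=[C:5]=[O:3]`, has three groups on C1: the cyclopentyl group, the acetyl unit built from C10 and its acyl oxygen O2, and the ketene unit built from C5 and O3. C10 also carries a methyl group and is double-bonded to O2, while C5 is double-bonded to both C1 and O3. The other reactant, `C[C:8]#[CH:6]`, is propyne, with the methyl group on C8 and a hydrogen on C6. The chain O2, C10, C1, C5 has two open ends and the alkyne has two distinct carbons, so two pairings can be drawn.

One is the path named substituted carbon at ketene carbon, `C[C:10](=[O:2])[C:1](C1CCCC1)=[C:5]=[O:3].C[C:8]#[CH:6]>>C[c:10]1[o:2][cH:6][c:8](C)[c:5](=[O:3])[c:1]1C1CCCC1`, in which O2-C6 and C5-C8 form. The other is the path named substituted carbon at acyl oxygen, `C[C:10](=[O:2])[C:1](C1CCCC1)=[C:5]=[O:3].C[C:8]#[CH:6]>>C[c:10]1[o:2][c:8](C)[cH:6][c:5](=[O:3])[c:1]1C1CCCC1`, in which O2-C8 and C5-C6 form. Each pairing closes a ring through O2, C10, C1 and C5 and both alkyne carbons. The drawn products, `C[c:10]1[o:2][cH:6][c:8](C)[c:5](=[O:3])[c:1]1C1CCCC1` and `C[c:8]1[cH:6][c:5](=[O:3])[c:1](C2CCCC2)[c:10](C)[o:2]1`, differ in the position of the methyl group from propyne: it stands on the ring carbon bound to C5 in the former and on the ring carbon bound to O2 in the latter.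

From the structures alone, a forecaster could only reason about which end of the alkyne goes where. The forecaster reasoned that C5 would be the electron-poor centre and that bond formation at C5 would decide the barrier. The forecaster argued that the question would reduce to which alkyne carbon would be the better nucleophile toward C5. It reasoned that attack by C6 would place developing positive character on C8, where the methyl group should stabilise it. Attack by C8 would leave that character on the unsubstituted C6, where it should be poorly stabilised. The forecaster expected that C5 would bond to C6 and that C8 would pair with O2. The forecaster reasoned that the substituted carbon at acyl oxygen path would have the lower barrier. The forecaster judged that the methyl group would be a mild donor and that this would fix the size of the gap between the two barriers.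

Barriers are counted from the separated molecules; unless something else is named they are given in electronic energy, in the gas phase, at ωB97M-V/def2-TZVP//B3LYP-D3(BJ)/def2-SVP. The blind forecast that the substituted carbon at acyl oxygen path would have the lower barrier holds: the barrier in electronic energy above the separated molecules at ωB97M-V/def2-TZVP//B3LYP-D3(BJ)/def2-SVP in the gas phase on the substituted carbon at acyl oxygen path, 22.8 kcal/mol, is lower than that on the substituted carbon at ketene carbon path, 26.9 kcal/mol. Concerning the size of the separation, the blind forecast of 3.0 kcal/mol for the gap by which the substituted carbon at acyl oxygen path would lie below the other, both barriers taken in electronic energy above the separated molecules at ωB97M-V/def2-TZVP//B3LYP-D3(BJ)/def2-SVP in the gas phase, came out 1.1 kcal/mol too small, which counts as a hit.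

The two transition states can now be followed bond by bond. By bond order is meant the Wiberg bond order in the IAO basis, at B3LYP-D3(BJ)/def2-SVP. Start with the pairing of O2 with C6 and C5 with C8: O2-C6 has made 18% of its change in bond order at the transition state of the substituted carbon at ketene carbon path, and C5-C8 has made 32% of its change in bond order. In the other pairing, of O2 with C8 and C5 with C6, O2-C8 has made 11% of its change in bond order at the transition state of the substituted carbon at acyl oxygen path, and C5-C6 has made 36% of its change in bond order. Within that pair, at the transition state of the substituted carbon at acyl oxygen path, O2-C8 is less advanced than C5-C6.

Put side by side, the substituted carbon at acyl oxygen path is favoured over the substituted carbon at ketene carbon path, of the paths computed. In figures, the barrier in electronic energy above the separated molecules at ωB97M-V/def2-TZVP//B3LYP-D3(BJ)/def2-SVP in the gas phase of the substituted carbon at ketene carbon path lies 4.1 kcal/mol above that of the substituted carbon at acyl oxygen path.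

What, then, distinguishes the two saddle points? Their position along the path comes first: the transition state is early in both paths. On the overall progress of the new bonds, the mean share of their change in bond order that the two forming bonds have made at the transition state of the substituted carbon at acyl oxygen path, 23%, and that at the transition state of the substituted carbon at ketene carbon path, 25%, are about the same. On the balance within each pair, the synchronicity at the transition state of the substituted carbon at acyl oxygen path, 0.46, is smaller than that at the transition state of the substituted carbon at ketene carbon path, 0.72.

Turning from the saddle points to the products, the reaction energy in electronic energy between the separate, relaxed molecules of the two sides at ωB97M-V/def2-TZVP//B3LYP-D3(BJ)/def2-SVP in the gas phase on the substituted carbon at acyl oxygen path, -59.0 kcal/mol, is lower than that on the substituted carbon at ketene carbon path, -57.1 kcal/mol. One further comparison concerns the same two saddle points: the barrier in electronic energy above the separated molecules at B3LYP-D3(BJ)/def2-SVP in the gas phase on the substituted carbon at ketene carbon path, 20.1 kcal/mol, is higher than that on the substituted carbon at acyl oxygen path, 16.3 kcal/mol.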